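`O=[C:7]1[CH:1]=[C:3](c2ccccc2)[C@H:9]1Br`

Let us start with what sits on the ring. We have a four-membered ring on the board, with a carbonyl group in it. C9 carries the bromine and stands next to the carbonyl carbon C7. On its other side is C3, which carries the phenyl group, and C1 carries a hydrogen and links C3 back to C7.

Written out, the step is `O=[C:7]1[CH:1]=[C:3](c2ccccc2)[C@H:9]1Br>>O=[C:7]=[CH:1]/[C:3](c1ccccc1)=[CH:9]\Br`. The step drawn here, read from left to right, is an electrocyclic ring opening of a cyclobutenone to a vinylketene. Reading across, C7-C9 breaks, C3-C9 rises to a double bond, C7-C1 rises to a double bond and C1-C3 drops to a single bond.

The forecaster mistakenly reasoned that the bromine would rotate outward, away from the ketene end, although the drawn product, with bromine cis to C1, requires inward rotation. It expected that supposed outward motion to ease the climb somewhat. It expected phenyl conjugation at the transition state to ease it a little further. The forecaster thought that opening the four-membered ring would release energy. It expected the loss of a strong ring single bond to offset that release. It also expected the limited stability of a ketene to offset it. The forecaster concluded that the product would lie slightly above the reactant.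

Now, how high is the climb? Unless something else is named, an energy here is an electronic energy at ωB97M-V/def2-TZVP on geometries from B3LYP-D3(BJ)/def2-SVP in the gas phase, and a barrier is counted from the reactant at its lowest located minimum. The calculation arrives at a 34.0 kcal/mol barrier in electronic energy above the reactant at its lowest located minimum at ωB97M-V/def2-TZVP//B3LYP-D3(BJ)/def2-SVP in the gas phase. Concerning that climb, the blind forecast of 28.0 kcal/mol for the barrier in electronic energy above the reactant at its lowest located minimum at ωB97M-V/def2-TZVP//B3LYP-D3(BJ)/def2-SVP in the gas phase came out 6.0 kcal/mol too low.

Now we hold the geometries fixed and change the method. The barrier in electronic energy above the reactant at its lowest located minimum in the gas phase, always with the saddle point and the minima on both sides as optimised at B3LYP-D3(BJ)/def2-SVP, comes to 31.8 kcal/mol at B3LYP-D3(BJ)/def2-SVP, 32.6 kcal/mol at B3LYP/6-31G(d), 33.8 kcal/mol at M06-2X/def2-TZVP and 34.0 kcal/mol at ωB97M-V/def2-TZVP. Taking the methods one at a time, going from B3LYP-D3(BJ)/def2-SVP to B3LYP/6-31G(d)//B3LYP-D3(BJ)/def2-SVP, in electronic energy in the gas phase, moves the barrier, counted from the reactant at its lowest located minimum, by 0.9 kcal/mol, which counts as about the same. In the same comparison, going from B3LYP-D3(BJ)/def2-SVP to M06-2X/def2-TZVP//B3LYP-D3(BJ)/def2-SVP, in electronic energy in the gas phase, raises the barrier, counted from the reactant at its lowest located minimum, by 2.0 kcal/mol.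

Then we turn to where the step leads. The path closes on a 2.4 kcal/mol reaction energy in electronic energy between the minima at the two ends of the path at ωB97M-V/def2-TZVP//B3LYP-D3(BJ)/def2-SVP in the gas phase. The geometry's own method has a 1.3 kcal/mol reaction energy in electronic energy between the minima at the two ends of the path at B3LYP-D3(BJ)/def2-SVP in the gas phase. The separated molecules show a 1.1 kcal/mol reaction energy in electronic energy between the separate, relaxed molecules of the two sides at ωB97M-V/def2-TZVP//B3LYP-D3(BJ)/def2-SVP in the gas phase. The blind forecast of 3.0 kcal/mol for the reaction energy in electronic energy between the separate, relaxed molecules of the two sides at ωB97M-V/def2-TZVP//B3LYP-D3(BJ)/def2-SVP in the gas phase came out 1.9 kcal/mol too high, which counts as a hit.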